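I start from the drawing: `[F:6][C:7][Cl:3].C[SiH:4](C)C1CC1>>C[Si:4](C)(C1CC1)[C@@H:7]([F:6])[Cl:3]`. C7-Si4 has to form. C7-H4 has to form. Si4-H4 has to break. That makes two bonds made and one lost. On the left, C7 carries F6 and Cl3 and holds no hydrogen. The hydrosilane has two methyl groups and a three-membered ring. On the right, C7 holds Si4, the former H4, F6 and Cl3.

As drawn, from left to right, this step is an insertion of a singlet carbene into the Si-H bond of a hydrosilane.

What is still open? How high is the barrier? Which kind of energy do I quote? From which zero do I count? I will take these one at a time. I need a convention before any number. The setting, unless another is named: electronic energy, ωB97M-V/def2-TZVP//B3LYP-D3(BJ)/def2-SVP, the gas phase, with a barrier measured from the separated molecules.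

I begin with the bare saddle point. The calculation gives a barrier of 3.7 kcal/mol at ωB97M-V/def2-TZVP//B3LYP-D3(BJ)/def2-SVP in the gas phase, in electronic energy, above the separated molecules. I commit to that as my reference.

Now the next term. Zero-point energy is the vibrational energy that a molecule keeps even at absolute zero. With that term included, I get a barrier of 4.5 kcal/mol at ωB97M-V/def2-TZVP//B3LYP-D3(BJ)/def2-SVP in the gas phase, in electronic energy with zero-point energy, above the separated molecules. As for the correction, going from electronic energy to electronic energy with zero-point energy at B3LYP-D3(BJ)/def2-SVP in the gas phase moves the barrier, counted from the separated molecules, by 0.8 kcal/mol: the two values count as about the same.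

Next I reach a barrier of 4.1 kcal/mol at ωB97M-V/def2-TZVP//B3LYP-D3(BJ)/def2-SVP in the gas phase, in enthalpy, above the separated molecules.

Then I write down a barrier of 16.6 kcal/mol at ωB97M-V/def2-TZVP//B3LYP-D3(BJ)/def2-SVP in the gas phase, in free energy (harmonic, 1 atm), above the separated molecules. Going from electronic energy to free energy (harmonic, 1 atm) at B3LYP-D3(BJ)/def2-SVP in the gas phase raises the barrier, counted from the separated molecules, by 12.9 kcal/mol.

The treatment of the low modes is my next choice. I note a barrier of 17.2 kcal/mol at ωB97M-V/def2-TZVP//B3LYP-D3(BJ)/def2-SVP in the gas phase, in free energy (low modes after Grimme, 1 atm), above the separated molecules.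

The standard state is the final choice. I write down a barrier of 14.7 kcal/mol at ωB97M-V/def2-TZVP//B3LYP-D3(BJ)/def2-SVP in the gas phase, in free energy (harmonic, 1 M), above the separated molecules. Beside it I put a barrier of 15.3 kcal/mol at ωB97M-V/def2-TZVP//B3LYP-D3(BJ)/def2-SVP in the gas phase, in free energy (low modes after Grimme, 1 M), above the separated molecules.

Now I move the zero. The two partners also form a complex, and the count can begin there. From that minimum, the calculation reports a barrier of 6.5 kcal/mol at ωB97M-V/def2-TZVP//B3LYP-D3(BJ)/def2-SVP in the gas phase, in electronic energy, above the complex of the two partners. For the free energy, I take a barrier of 9.5 kcal/mol at ωB97M-V/def2-TZVP//B3LYP-D3(BJ)/def2-SVP in the gas phase, in free energy (harmonic, 1 M), above the complex of the two partners.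

How far apart do the two zeros lie? Counted from the complex of the two partners the barrier in electronic energy at B3LYP-D3(BJ)/def2-SVP in the gas phase is 4.3 kcal/mol higher than counted from the separated molecules. Keep basis-set superposition in mind: with a double-zeta basis, partners that sit close use each other's basis functions, so the complex and the saddle point both come out a few kcal/mol too low relative to the separated molecules.

Where does the path end? The product is `C[Si](C)(C1CC1)[C@@H](F)Cl`. The step has a -70.5 kcal/mol reaction energy at B3LYP-D3(BJ)/def2-SVP in the gas phase, in electronic energy, between the minima at the two ends of the path. It also has a -69.3 kcal/mol reaction energy at ωB97M-V/def2-TZVP//B3LYP-D3(BJ)/def2-SVP in the gas phase, in electronic energy, between the minima at the two ends of the path.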